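What has to happen to the bonds in `COC(OC)[C:9]1=[CH:3][CH:6]=[CH:8][C@@H:2]1[B:5](C)C>>COC(OC)[C@@:9]1([B:5](C)C)[CH:3]=[CH:6][CH:8]=[CH:2]1`, and what do I allow for on its barrier?

One bond forms, B5-C9, and one breaks, B5-C2. As drawn, from left to right, this step is a [1,5]-sigmatropic shift of a boryl group around a cyclopentadiene ring. Take the reactant atom by atom. Its ring has five carbons: C2, C9, C3, C6 and C8. C2 is the sole saturated ring carbon. It bears a hydrogen and the boron atom B5, and its two ring neighbours are C9 and C8. Those four neighbours are all different, so C2 is a stereocentre. B5 carries two methyl groups besides C2, which makes three bonds at boron. C9 bears the dimethoxymethyl group, a carbon with one hydrogen and two methoxy groups. C3, C6 and C8 each bear one hydrogen. The two ring double bonds are C9-C3 and C6-C8, joined through the single bond C3-C6.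

Boron starts on C2 and ends on C9, its directly bonded ring neighbour, and the ring bond between those two carbons is single on both sides of the arrow. No bond within the dimethoxymethyl group changes, and neither do the bonds from boron to its methyl groups. In the same step, C9-C3 drops to a single bond, C6-C8 drops to a single bond, C2-C8 rises to a double bond, and C3-C6 rises to a double bond. The product, `COC(OC)[C:9]1([B:5](C)C)[CH:3]=[CH:6][CH:8]=[CH:2]1`, has a new saturated ring carbon, C9, which bears both the dimethylboryl group and the dimethoxymethyl group, while C2 is now a double-bonded ring carbon with its one hydrogen.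

Geometries from B3LYP-D3(BJ)/def2-SVP; on them electronic energies in the gas phase, barriers from the reactant at its lowest located minimum. Between B3LYP-D3(BJ)/def2-SVP and B3LYP-D3(BJ)/def2-TZVP this step's barrier moves by +0.3 kcal/mol: from 8.1 kcal/mol to 8.4 kcal/mol. That move has a median of +0.7 kcal/mol in its class (38 steps computed alike) and runs from +0.3 kcal/mol to +0.9 kcal/mol in eight of ten: this step lies at the lower edge of that span. A next step of this class computed alike: its barrier at B3LYP-D3(BJ)/def2-SVP plus the class's median, give or take 0.4 kcal/mol, is what to expect at B3LYP-D3(BJ)/def2-TZVP: it held in eight of ten or more of these steps. On this step itself 8.1 kcal/mol with the median added gives 8.8 kcal/mol, 0.4 kcal/mol from the 8.4 kcal/mol at B3LYP-D3(BJ)/def2-TZVP: within that allowance; taken as it is, the barrier at B3LYP-D3(BJ)/def2-SVP misses that at B3LYP-D3(BJ)/def2-TZVP by 0.3 kcal/mol; this step is itself among the 38 steps counted.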